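What can be read off the drawings before any number is asked for? The methyl member starts from `[CH2:3]=[C:1](C)/[C:7](N)=[N:6]/C` and the hydroxy member from `[CH2:3]=[C:1](C)/[C:7](N)=[N:6]/O`. In both, C7 carries an amino group, C1 carries a methyl group, and C3 is an unsubstituted methylene end. The one group that differs sits directly on N6, an atom that takes up a new bond. Written out with its labels, the methyl case is `C/[N:6]=[C:7](\N)[C:1](C)=[CH2:3]>>C[N:6]1[CH2:3][C:1](C)=[C:7]1N`. C3-N6 forms, and a ring of four atoms is drawn in the product. C1-C3 drops to a single bond, C7-C1 rises to a double bond, and C7-N6 drops to a single bond.

What would one make of this exchange with the structures alone in hand? The forecaster reasoned that the barrier would depend on how much conjugation the open form gives up and on how readily N6 turns pyramidal. It thought that the oxygen lone pairs would compete with the nitrogen lone pair, and mistakenly took this to leave the open hydroxy compound the less stabilised of the two; an oxime's oxygen in fact stabilises the adjacent double bond by conjugation. The forecaster argued that the oxygen would also pull density from N6, and that C3 could then feed the new bond more readily. A methyl group, in the forecaster's view, would offer none of this. The forecaster expected the hydroxy member to close with the lower barrier, by a small margin.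

An energy means nothing until its convention is fixed: barriers are counted from the minimum at the reactant end of the path; unless something else is named they are given in electronic energy, in the gas phase, at ωB97M-V/def2-TZVP//B3LYP-D3(BJ)/def2-SVP. On the ranking of the two, the blind forecast that the hydroxy member would have the lower barrier holds: the barrier in electronic energy above the minimum at the reactant end of the path at ωB97M-V/def2-TZVP//B3LYP-D3(BJ)/def2-SVP in the gas phase for the methyl member, 49.3 kcal/mol, is higher than that for the hydroxy member, 45.2 kcal/mol. How wide is the separation? In the calculation, the barrier in electronic energy above the minimum at the reactant end of the path at ωB97M-V/def2-TZVP//B3LYP-D3(BJ)/def2-SVP in the gas phase of the hydroxy member lies 4.1 kcal/mol below that of the methyl member. The blind forecast of 2.0 kcal/mol for the gap by which the hydroxy member would lie below the other, both barriers taken in electronic energy above the minimum at the reactant end of the path at ωB97M-V/def2-TZVP//B3LYP-D3(BJ)/def2-SVP in the gas phase, came out 2.1 kcal/mol too small.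

What has to be known next is how each saddle point looks, and for that the definitions come in: charges are IAO charges and bond orders are Wiberg bond orders in the IAO basis, at B3LYP-D3(BJ)/def2-SVP. The bond to ask about is C3-N6, the one that ends on the varied atom. By the computed bond orders, the share of its change in bond order that C3-N6 has made at the transition state of the methyl member, 57%, and that at the transition state of the hydroxy member, 59%, are about the same. As for the place along the path, the transition state is central in both members. Then the charge on the atom that bears the varied group: the charge on N6 at the transition state of the methyl member, -0.30 e, is more negative than that at the transition state of the hydroxy member, -0.15 e. Its bonding partner has a charge of -0.14 e on C3 at the transition state of the methyl member and a charge of -0.16 e on C3 at the transition state of the hydroxy member.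

Where does the step end in each case? Between the two minima, the reaction energy in electronic energy between the minima at the two ends of the path at ωB97M-V/def2-TZVP//B3LYP-D3(BJ)/def2-SVP in the gas phase for the hydroxy member, 24.5 kcal/mol, is higher than that for the methyl member, 19.3 kcal/mol. One last check concerns the method of the geometries themselves. There the methyl compound shows a 47.7 kcal/mol barrier in electronic energy above the minimum at the reactant end of the path at B3LYP-D3(BJ)/def2-SVP in the gas phase for the methyl member. The hydroxy compound has a 43.7 kcal/mol barrier in electronic energy above the minimum at the reactant end of the path at B3LYP-D3(BJ)/def2-SVP in the gas phase for the hydroxy member.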